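The first reactant, `C[C:4]#[N+:7][O-:6]`, carries a methyl group on C4, which is drawn with a triple bond to N7; N7 bears a formal positive charge and its neighbour O6 a formal negative one. The second reactant, `[CH2:1]=[C:5](Br)C(=O)OC`, is an alkene in which C5 holds both a bromine atom and a methyl ester group, while C1 is an unsubstituted methylene end. In the product `COC(=O)[C@@:5]1(Br)[CH2:1][O:6][N:7]=[C:4]1C` the substituted carbon C5 is joined to C4 and the methylene carbon C1 to O6. Two bonds form, C4-C5 and O6-C1. The triple bond C4-N7 drops to a double bond, and C5-C1 drops to a single bond. The product ring as drawn has five members, and C5 in it is a carbon with four different neighbours: bromine, the ester group, C4 and C1. At the saddle point the reacting atoms form a ring of five atoms, with the ester carbonyl group s-cis to the reacting C5-C1 double bond.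

The saddle point and the minima on both sides were optimised at B3LYP-D3(BJ)/def2-SVP; each further level is a single point on those structures. How high is the barrier of this addition, and by how much does the number differ when the level is exchanged? For the energies a convention is needed: what follows is electronic energy at B3LYP-D3(BJ)/def2-SVP in the gas phase wherever nothing else is named, with each barrier counted from the separated molecules.

The shifts come before the barriers, ordered by the names of the levels. In electronic energy in the gas phase, the change from B3LYP-D3(BJ)/def2-SVP to M06-2X/6-31G(d)//B3LYP-D3(BJ)/def2-SVP raises the barrier, counted from the separated molecules, by 3.3 kcal/mol. With the same functional name and the other basis set, in electronic energy in the gas phase, the change from B3LYP-D3(BJ)/def2-SVP to M06-2X/def2-TZVP//B3LYP-D3(BJ)/def2-SVP raises the barrier, counted from the separated molecules, by 7.2 kcal/mol. In electronic energy in the gas phase, the change from B3LYP-D3(BJ)/def2-SVP to PBE0-D3(BJ)/def2-TZVP//B3LYP-D3(BJ)/def2-SVP raises the barrier, counted from the separated molecules, by 2.6 kcal/mol. For the fourth of the single-point levels, in electronic energy in the gas phase, the change from B3LYP-D3(BJ)/def2-SVP to ωB97X-D/def2-TZVP//B3LYP-D3(BJ)/def2-SVP raises the barrier, counted from the separated molecules, by 7.5 kcal/mol.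

What are the barriers themselves? In the same order of levels, with the saddle point and the minima on both sides kept as optimised at B3LYP-D3(BJ)/def2-SVP, the barrier in electronic energy above the separated molecules in the gas phase comes to 7.1 kcal/mol at B3LYP-D3(BJ)/def2-SVP, 10.3 kcal/mol at M06-2X/6-31G(d), 14.2 kcal/mol at M06-2X/def2-TZVP, 9.7 kcal/mol at PBE0-D3(BJ)/def2-TZVP and 14.5 kcal/mol at ωB97X-D/def2-TZVP.

What does the step release between its two ends? The optimised structures yield a -42.0 kcal/mol reaction energy in electronic energy between the separate, relaxed molecules of the two sides at B3LYP-D3(BJ)/def2-SVP in the gas phase. The single points then supply a -49.7 kcal/mol reaction energy in electronic energy between the separate, relaxed molecules of the two sides at M06-2X/6-31G(d)//B3LYP-D3(BJ)/def2-SVP in the gas phase and a -42.7 kcal/mol reaction energy in electronic energy between the separate, relaxed molecules of the two sides at M06-2X/def2-TZVP//B3LYP-D3(BJ)/def2-SVP in the gas phase. The remaining two entries are a -44.7 kcal/mol reaction energy in electronic energy between the separate, relaxed molecules of the two sides at PBE0-D3(BJ)/def2-TZVP//B3LYP-D3(BJ)/def2-SVP in the gas phase and a -41.8 kcal/mol reaction energy in electronic energy between the separate, relaxed molecules of the two sides at ωB97X-D/def2-TZVP//B3LYP-D3(BJ)/def2-SVP in the gas phase.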